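Start with the two molecules, before any energy comes up. In `Cl[C:4]([CH:3]=[CH2:5])=[CH2:9]` the chlorine sits on C4, an inner carbon of the chain. C4 is double-bonded to the methylene end C9 and singly bonded to C3, and C3 is double-bonded to the other methylene end, C5. In `CS(=O)(=O)[C:7]#[C:1]c1ccccc1` the triple bond joins C7 and C1: C7 carries the sulfonyl group with its methyl on sulfur, and C1 carries the phenyl ring. So what becomes of them? Here is the step as drawn: `Cl[C:4]([CH:3]=[CH2:5])=[CH2:9].CS(=O)(=O)[C:7]#[C:1]c1ccccc1>>CS(=O)(=O)[C:7]1=[C:1](c2ccccc2)[CH2:5][CH:3]=[C:4](Cl)[CH2:9]1`. Which bonds must change? Two new bonds form, C5-C1 and C9-C7, so a six-membered ring closes. In the drawn product C3-C4 rises to a double bond, while C5-C3 and C4-C9 each drop to a single bond. The triple bond between C1 and C7 becomes a double bond, and the sulfonyl group and the phenyl ring stay on their carbons.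

As drawn, from left to right, this step is a Diels-Alder reaction with an alkyne as the dienophile. A second start with the sulfonyl group turned by a quarter turn about its bond to the alkyne carbon led to another saddle point, about as high in electronic energy (b3lyp-d3bj with def2-svp), so the saddle point given here is one of the two found, and its barrier is not shown to be the lowest.

You now have two open questions: how high is this saddle point, and how far does that number differ from level to level? The saddle point and the minima on both sides were optimised at B3LYP-D3(BJ)/def2-SVP, and every other level here is a single point on those geometries. For the energies that come next, unless the sentence names something else, read every energy as electronic energy at B3LYP-D3(BJ)/def2-SVP in the gas phase and every barrier as measured from the separated molecules. Begin with the level that supplied the geometries. The calculation gives a barrier of 7.5 kcal/mol in electronic energy above the separated molecules at B3LYP-D3(BJ)/def2-SVP in the gas phase. And what separates the two ends of the step? Between them lies a reaction energy of -72.2 kcal/mol in electronic energy between the separate, relaxed molecules of the two sides at B3LYP-D3(BJ)/def2-SVP in the gas phase.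

Now take away the dispersion term and keep the basis set. What do you get? That single point gives a barrier of 19.1 kcal/mol in electronic energy above the separated molecules at B3LYP/def2-SVP//B3LYP-D3(BJ)/def2-SVP in the gas phase. For the two ends it has a reaction energy of -58.4 kcal/mol in electronic energy between the separate, relaxed molecules of the two sides at B3LYP/def2-SVP//B3LYP-D3(BJ)/def2-SVP in the gas phase. Put as a shift, at B3LYP-D3(BJ)/def2-SVP, in electronic energy, the D3(BJ) dispersion term lowers the barrier, counted from the separated molecules, by 11.6 kcal/mol.

On to another functional, this time with another basis set as well. This single point brings a barrier of 12.6 kcal/mol in electronic energy above the separated molecules at M06-2X/6-31G(d)//B3LYP-D3(BJ)/def2-SVP in the gas phase. Its figure for the two ends is a reaction energy of -72.8 kcal/mol in electronic energy between the separate, relaxed molecules of the two sides at M06-2X/6-31G(d)//B3LYP-D3(BJ)/def2-SVP in the gas phase. Against the level of the geometries, from B3LYP-D3(BJ)/def2-SVP to M06-2X/6-31G(d)//B3LYP-D3(BJ)/def2-SVP the barrier, counted from the separated molecules, rises by 5.1 kcal/mol; both barriers are in electronic energy in the gas phase.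

One level remains, and it returns to the basis set we began with. What does it say? Here the calculation has a barrier of 13.2 kcal/mol in electronic energy above the separated molecules at ωB97X-D/def2-SVP//B3LYP-D3(BJ)/def2-SVP in the gas phase. The two ends stand at a reaction energy of -77.4 kcal/mol in electronic energy between the separate, relaxed molecules of the two sides at ωB97X-D/def2-SVP//B3LYP-D3(BJ)/def2-SVP in the gas phase. Set against the level of the geometries, from B3LYP-D3(BJ)/def2-SVP to ωB97X-D/def2-SVP//B3LYP-D3(BJ)/def2-SVP the barrier, counted from the separated molecules, rises by 5.7 kcal/mol; both barriers are in electronic energy in the gas phase. Outside that comparison, for steps of this kind the more reliable ωB97M-V/def2-TZVP puts the reaction energy about 3 kcal/mol higher than M06-2X/6-31G(d) does, which would make it about -70 kcal/mol for this step. ωB97M-V/def2-TZVP also gives this step a barrier of 16.1 kcal/mol.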